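`C/[CH:3]=[CH:9]/[CH:8]=[CH:7]/Cl.N#C[CH:2]=[CH2:4]`

Two new bonds have to be made here: C3-C4 forms and C7-C2 forms. Nothing has to be cut outright. The diene `C/[CH:3]=[CH:9]/[CH:8]=[CH:7]/Cl` carries a methyl group on C3 and a chlorine on C7, with C9 and C8 in between. The alkene partner `N#C[CH:2]=[CH2:4]` carries its cyano group on C2, while C4 is a plain methylene end.

Read the drawn structures forward. C3 joins C4 and C7 joins C2, so a ring closes. Within the diene, C3-C9 drops to a single bond and C8-C7 drops to a single bond, while C9-C8 rises to a double bond. In the alkene partner, C4-C2 drops to a single bond. What comes out is the cyclohexene `C[C@H:3]1[CH:9]=[CH:8][C@@H:7](Cl)[C@@H:2](C#N)[CH2:4]1`, where the carbon with the cyano group stands next to the carbon with the chlorine, and the methyl group is on the other side of the ring double bond.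

At the saddle point the reacting atoms form a ring of six atoms, and the approach is endo. That saddle point, and the minima on both sides of it, were optimised at B3LYP-D3(BJ)/def2-SVP. Every other level was then applied as a single point on those same structures.

For somebody who only wants to read a barrier out of a paper, the open questions are plain ones. How high is the climb to this saddle point? How far does the number depend on the level that is named beside it? And what happens to the energy of the whole reaction?

A word on bookkeeping comes before any energy: barriers are counted from the separated molecules; unless something else is named they are given in electronic energy, in the gas phase, at B3LYP-D3(BJ)/def2-SVP.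

Now the shifts, one level at a time, starting from the level of the geometry. Set against B3LYP-D3(BJ)/def2-SVP, M06-2X/def2-TZVP//B3LYP-D3(BJ)/def2-SVP raises the barrier, counted from the separated molecules, by 5.4 kcal/mol, both in electronic energy in the gas phase. Next in line, set against B3LYP-D3(BJ)/def2-SVP, PBE0-D3(BJ)/def2-TZVP//B3LYP-D3(BJ)/def2-SVP moves the barrier, counted from the separated molecules, by 0.7 kcal/mol, which counts as about the same, both in electronic energy in the gas phase. For the remaining level, set against B3LYP-D3(BJ)/def2-SVP, ωB97X-D/def2-SVP//B3LYP-D3(BJ)/def2-SVP raises the barrier, counted from the separated molecules, by 4.3 kcal/mol, both in electronic energy in the gas phase.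

With the shifts in hand, the barriers themselves can be set side by side, in the same order of levels. For this cycloaddition, the barrier in electronic energy above the separated molecules in the gas phase, always with the saddle point and the minima on both sides as optimised at B3LYP-D3(BJ)/def2-SVP, comes to 13.1 kcal/mol at B3LYP-D3(BJ)/def2-SVP, 18.5 kcal/mol at M06-2X/def2-TZVP, 13.7 kcal/mol at PBE0-D3(BJ)/def2-TZVP and 17.4 kcal/mol at ωB97X-D/def2-SVP.

The reaction energies belong in a paragraph of their own. Ring closure at the geometry's own level comes with a -43.5 kcal/mol reaction energy in electronic energy between the separate, relaxed molecules of the two sides at B3LYP-D3(BJ)/def2-SVP in the gas phase. The first single point yields a -42.8 kcal/mol reaction energy in electronic energy between the separate, relaxed molecules of the two sides at M06-2X/def2-TZVP//B3LYP-D3(BJ)/def2-SVP in the gas phase. Then there is a -46.7 kcal/mol reaction energy in electronic energy between the separate, relaxed molecules of the two sides at PBE0-D3(BJ)/def2-TZVP//B3LYP-D3(BJ)/def2-SVP in the gas phase. The list of levels ends with a -50.4 kcal/mol reaction energy in electronic energy between the separate, relaxed molecules of the two sides at ωB97X-D/def2-SVP//B3LYP-D3(BJ)/def2-SVP in the gas phase.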